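`Fc1c(F)c(F)c([N:3]=[N+:4]=[N-:1])c(F)c1F.C[C:7]#[C:6]Br>>C[c:7]1[n:3](-c2c(F)c(F)c(F)c(F)c2F)[n:4][n:1][c:6]1Br`

`CC(C)(C)[N:3]=[N+:4]=[N-:1].C[C:7]#[C:6]Br>>CC(C)(C)[n:3]1[n:4][n:1][c:6](Br)[c:7]1C`

The two reactions shown share their class: either one, taken from left to right as drawn, is a 1,3-dipolar cycloaddition of an azide to an alkyne.

A single group separates the two reactions: N3 of the azide carries a pentafluorophenyl ring in the pentafluorophenyl member and a tert-butyl group in the tert-butyl member. The pentafluorophenyl ring is attached through a ring carbon that bears no fluorine, and each of its other five ring carbons bears one fluorine atom; the tert-butyl group is attached through a carbon that bears three methyl groups. On the left-hand side of each reaction stand two separate molecules. One is the azide, an open chain of N3, N4 and N1 with a formal positive charge on N4 and a formal negative charge on N1. The other is an alkyne in which a triple bond joins C7, bearing a methyl group, to C6, bearing a bromine atom. On the right-hand side stands one molecule, with a five-membered ring of N3, N4, N1, C6 and C7 and no formal charges. Two bonds are new there, N3-C7 and N1-C6, and no connection between atoms is gone; C7-C6 and N4-N1, drawn as triple and double bonds on the left-hand side, are ring bonds on the right-hand side. The changed group sits directly on N3 on both sides: on the left-hand side at the end of the azide chain, on the right-hand side on the ring atom N3, which is bonded to C7 and N4.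

The four reaction energies are electronic energies, computed for the gas phase; right-hand side less left-hand side, taken between the separate, relaxed molecules of the two sides: that is either member's reaction energy; lower means more negative or less positive, and a lower member is named only where the two differ by more than 1.0 kcal/mol; at neither level is a structure relaxed again: reactants and products stand as optimised at B3LYP-D3(BJ)/def2-SVP.

At B3LYP-D3(BJ)/def2-SVP the reaction energy of the pentafluorophenyl member is -72.1 kcal/mol and that of the tert-butyl member -73.6 kcal/mol; the tert-butyl member's reaction energy is the lower of the two, by 1.5 kcal/mol.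

For the reaction energy at B3LYP-D3(BJ)/def2-TZVP the calculation returns -65.5 kcal/mol for the pentafluorophenyl member and -66.2 kcal/mol for the tert-butyl member: a difference of 0.7 kcal/mol, too close to call.

Subtracting the pentafluorophenyl member's reaction energy from the tert-butyl member's gives the energy of a formal exchange: the tert-butyl member's reaction forwards, the pentafluorophenyl member's backwards.

Between B3LYP-D3(BJ)/def2-SVP and B3LYP-D3(BJ)/def2-TZVP the shifts in reaction energy are +6.6 kcal/mol for the pentafluorophenyl member, +7.4 kcal/mol for the tert-butyl member; the difference reads -1.5 kcal/mol at B3LYP-D3(BJ)/def2-SVP and -0.7 kcal/mol at B3LYP-D3(BJ)/def2-TZVP and so changes by 0.8 kcal/mol.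

From 327 reactions of this class 420 pairs were formed and counted: 0.5 kcal/mol is the median size of a difference's change, 8.3 kcal/mol that of a reaction energy's shift; in eight pairs out of ten the change is 0.9 kcal/mol or less; of 264 pairs with a lower member at B3LYP-D3(BJ)/def2-SVP, that member is still the lower at B3LYP-D3(BJ)/def2-TZVP in 236, the other one in none, and the call is too close in 28; that count includes this pair.

If the pair is a new one of this class, estimate the difference at B3LYP-D3(BJ)/def2-TZVP by the one at B3LYP-D3(BJ)/def2-SVP; eight times out of ten the two lie within 0.9 kcal/mol; the ranking is kept in 236 of 264 ranked pairs; single reaction energies are shifted at least twice as much, 8.3 kcal/mol against 0.5 kcal/mol in the median; the accuracy of either level is not what these counts test.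

In this pair the difference changes by 0.8 kcal/mol, within the rule's 0.9 kcal/mol; and a ranking is possible at B3LYP-D3(BJ)/def2-SVP (the tert-butyl member lower) but not at B3LYP-D3(BJ)/def2-TZVP.

How often such an estimate holds was counted on some computed cases of the class; for further cases it may hold less often.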